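`O=C[C:6]1=[C:9](c2ccccc2)[O:10][C:8](=[O:3])[C:1]1=[O:7]>>O=C[C:6]([C:9](c1ccccc1)=[O:10])=[C:1]=[O:7].[C-:8]#[O+:3]`

`c1ccc([C:9]2=[C:6](C3CCC3)[C:1](=[O:7])[C:8](=[O:3])[O:10]2)cc1>>[O+:3]#[C-:8].c1ccc([C:9](=[O:10])[C:6](C2CCC2)=[C:1]=[O:7])cc1`

Read from left to right, both reactions drawn here are of one class: each is a loss of carbon monoxide from a furan-2,3-dione to an alpha-oxoketene.

Both reactions start from the same skeleton: a five-membered ring of four carbons and one oxygen, with two neighbouring carbonyl groups and a phenyl group on it. Going round the ring by labels, C1 is a ketone carbon carrying O7, C8 is the ester carbonyl carbon carrying O3, O10 is the ring oxygen, C9 carries the phenyl group, and C6 is joined to C9 by the ring's carbon-carbon double bond and to C1 by a single bond. In both reactions two bonds break and none forms: O10-C8 and C8-C1. That cuts C8 out of the ring, and C8 is released with O3 as carbon monoxide. In the open chain that remains, C6-C9 drops to a single bond, O10-C9 rises to a double bond, and C1-C6 rises to a double bond; in the carbon monoxide, C8-O3 rises to a triple bond. C9 is then a phenyl ketone carbon, and C1 with O7 is the ketene end of the chain. The one group that is changed sits on C6: the formyl member has a formyl group there, the cyclobutyl member a cyclobutyl group. C6 itself breaks no bond; two of its bonds change order, and it stands next to C1, which loses C8-C1. Each member gives carbon monoxide and an alpha-oxoketene that still carries its group on C6.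

The geometries come from the gas phase for both media; gaps of 1.0 kcal/mol or less are left uncalled; the barriers are told in electronic energy, all of them at B3LYP-D3(BJ)/def2-SVP; for either member a barrier is the height above the reactant at its lowest located minimum.

In the gas phase one finds a barrier of 32.7 kcal/mol for the formyl member and of 34.2 kcal/mol for the cyclobutyl member: the formyl member has the lower one, by 1.5 kcal/mol.

The formyl member comes to a barrier of 33.4 kcal/mol in a conductor-like polarizable continuum model of toluene, the cyclobutyl member to one of 35.8 kcal/mol; the formyl member's is the lower by 2.4 kcal/mol.

The change from the gas phase to the conductor-like model of toluene moves the formyl member's barrier by +0.7 kcal/mol and the cyclobutyl member's by +1.6 kcal/mol; with its sign, as the cyclobutyl member's barrier less the formyl member's, the gap reads +1.5 kcal/mol and then +2.4 kcal/mol: a move of 0.9 kcal/mol.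

Among 345 counted pairs that 238 reactions of the class form, barriers move by 1.6 kcal/mol in the median, gaps by 0.2 kcal/mol, each taken without its sign; in eight of ten pairs the gap moves by 0.5 kcal/mol at most; counted over the 196 pairs whose gap is called in the gas phase: the same order in the conductor-like model of toluene in 185, the other order in none, too close to call in 11; this pair is one of those counted.

If a further pair of this class is in question, the gap in the gas phase stands for the gap in the conductor-like model of toluene, give or take 0.5 kcal/mol in eight cases of ten; against a gap's 0.2 kcal/mol, a barrier's own median move is 1.6 kcal/mol: twice as much or more; none of these numbers says how accurate the continuum model is.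

Worked on this pair: a move of 0.9 kcal/mol, beyond the 0.5 kcal/mol that eight of ten keep; the order of the two holds, with the formyl member the lower in the gas phase as in the conductor-like model of toluene.

How often such an estimate holds was counted on some computed cases of the class; for further cases it may hold less often.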